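On seeing `C/C(N)=[N:5]\[C:4](=[CH2:3])[CH:9](C)N` beside `CC(N)=[N+:5]=[C-:4][CH2:3][CH:9](C)N`, the forecaster thought of a shift of a saturated carbon group from one carbon of a double bond to its neighbour. The drawn structures show what must change. In the reactant C9, a carbon that bears a methyl group and an amino group, is bonded to C4, and C4 is joined to the methylene carbon C3 by a double bond and to N5 by a single bond. In the product C9 is bonded to C3 and not to C4. Between the two pictures C9-C3 forms and C9-C4 breaks. In the product as drawn, C4 carries a formal negative charge and N5 a formal positive one. The three atoms C9, C3 and C4 make up a ring at the transition state.

The forecaster reasoned that the charge-separated product should lie high in energy above a closed-shell alkene. It reasoned that the transition state should therefore be late and look like the product. The forecaster pictured C9 bridging C3 and C4, with the new bond expected to be largely made and the old bond expected to be considerably stretched. The forming contact should on this argument be the shorter of the two. On the barrier, the forecaster argued that the amino group on C9 could ease the shift somewhat, and that the amidine nitrogen atoms could soften the build-up of charge at N5 and C4. Even so, the forecaster judged that breaking a carbon-carbon single bond while turning an alkene into a cumulated ylide should demand a large activation, and it guessed a value from the range it thought typical of alkyl shifts to carbene-like or ylide products.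

Now the geometry of the saddle point. The calculation gives 2.42 Å for C9-C3 and 2.34 Å for C9-C4 at the transition state. To say how far each bond has changed, a definition is needed: by bond order is meant the Wiberg bond order in the IAO basis, by charge the IAO charge, at B3LYP-D3(BJ)/def2-SVP on the data set's geometries. With that in hand, the calculation gives a bond order of 0.27 for C9-C3 at the transition state and a bond order of 0.27 for C9-C4. On each bond's share of its change: C9-C3 has made 29% of its change in bond order, and C9-C4 has made 74% of its change in bond order. Over the pair, the two forming and breaking bonds have made 51% of their change in bond order on average. The two neighbouring bonds of C4 show a bond order of 1.28 for C4-N5 and a bond order of 1.59 for C4-C3. The charges found there are -0.18 e on C4, -0.32 e on C3 and 0.08 e on C9.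

The question of height needs a convention: what follows is electronic energy at B3LYP-D3/TZVP in the gas phase wherever nothing else is named, with each barrier counted from the reactant as the data set optimised it on its own. The RGD1 data set gives the energies, at B3LYP-D3/TZVP; ours, on the set's geometries, are the bond orders and charges, at B3LYP-D3(BJ)/def2-SVP; the set assigned the saddle point to this reaction with a trained classifier, and it reports no path followed from it at a DFT level. For the forward step the calculation gives a barrier in electronic energy at B3LYP-D3/TZVP in the gas phase (above the reactant as the data set optimised it on its own) that comes to 74.2 kcal/mol. Between the two sides it gives a reaction energy of 35.9 kcal/mol in electronic energy at B3LYP-D3/TZVP in the gas phase (between the molecules of the two sides, each as the data set optimised it on its own). For the back reaction it gives a reverse barrier of 38.2 kcal/mol in electronic energy at B3LYP-D3/TZVP in the gas phase (above the product as the data set optimised it on its own).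

The verdicts can now be taken item by item. On the forming bond: the blind forecast of 1.80 Å for C9-C3 at the transition state came out 0.62 Å too short. On the breaking bond: the forecast of 2.05 Å for C9-C4 came out 0.29 Å too short. On the position of the saddle point: the blind forecast that the transition state would be late does not hold: the transition state is central. On the barrier: the blind forecast of 55.0 kcal/mol for the barrier in electronic energy at B3LYP-D3/TZVP in the gas phase (above the reactant as the data set optimised it on its own) came out 19.2 kcal/mol too low.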